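`CO[C:7]1=[C:8](c2ccccn2)[CH2:1][N:5]=[N:6][CH2:2]1>>CO[C:7]([C:8](c1ccccn1)=[CH2:1])=[CH2:2].[N:5]#[N:6]`

`CO[C:7]1=[C:8](C2OCCO2)[CH2:1][N:5]=[N:6][CH2:2]1>>CO[C:7]([C:8](C1OCCO1)=[CH2:1])=[CH2:2].[N:5]#[N:6]`

The pair shown is made of two reactions of a single class: from left to right as drawn, a retro-Diels-Alder loss of dinitrogen from a 3,6-dihydropyridazine to a diene each time.

One group swapped, that's the whole contrast: a 2-pyridyl group in the 2-pyridyl member, a 1,3-dioxolan-2-yl group in the 1,3-dioxolan-2-yl member. The pyridyl ring is attached through the ring carbon next to its nitrogen, the dioxolanyl ring through the carbon between its two oxygens.

Left-hand side, each member: one molecule, a six-membered dihydropyridazine ring with a methoxy group and the varied group on neighbouring ring carbons. Going round the ring as drawn: C1, N5, N6, C2, C7, C8. Right-hand side, each member: two molecules, dinitrogen and an open-chain diene.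

Bond changes, same for both members. C1-N5 and C2-N6 break, and the ring is gone. C1-C8 and C7-C2 each rise to a double bond. C8-C7 drops to a single bond. N5-N6 is double on the left and triple on the right. No bond joins a pair of atoms that was unbonded on the left.

Where the varied group sits: on C8 on both sides, directly on an atom whose bonds change. C8 is a ring carbon next to C1 on the left and an inner diene carbon on the right, with C1 as the methylene end beside it.

Lower means more negative or less positive, and a lower member is named only where the two differ by more than 1.0 kcal/mol; the structures of reactants and products were optimised once, in the gas phase, and both media use them; a reaction energy is, for both members, the difference between the separate, relaxed molecules of the two sides, left-hand side subtracted from right-hand side; what is compared throughout is the electronic reaction energy at B3LYP-D3(BJ)/def2-SVP.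

The 2-pyridyl member's reaction energy in the gas phase amounts to -30.1 kcal/mol, the 1,3-dioxolan-2-yl member's to -33.9 kcal/mol: the 1,3-dioxolan-2-yl member is lower in reaction energy by 3.8 kcal/mol.

In a conductor-like polarizable continuum model of acetonitrile the 2-pyridyl member shows a reaction energy of -26.6 kcal/mol, the 1,3-dioxolan-2-yl member one of -29.3 kcal/mol: the 1,3-dioxolan-2-yl member is lower in reaction energy by 2.7 kcal/mol.

The difference, the 1,3-dioxolan-2-yl member's reaction energy less the 2-pyridyl member's, is itself a reaction energy: that of a formal exchange, the 1,3-dioxolan-2-yl member's reaction run forwards and the 2-pyridyl member's run backwards.

From the gas phase to the conductor-like model of acetonitrile, +3.5 kcal/mol is the shift of the 2-pyridyl member's reaction energy and +4.6 kcal/mol that of the 1,3-dioxolan-2-yl member's; with its sign, the difference is -3.8 kcal/mol before and -2.7 kcal/mol after the change, 1.1 kcal/mol apart.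

In this class, where 315 pairs of 253 reactions are counted, a reaction energy shifts by 3.2 kcal/mol in the median, a difference by 0.4 kcal/mol (sizes only); eight in ten differences change by 0.8 kcal/mol at most; a lower member can be named in the gas phase in 240 pairs: in the conductor-like model of acetonitrile the same member is lower in 221, the other in 1, and the call is too close in 18; this pair is part of that count.

In the case of one more pair from this class, take the difference as it stands in the gas phase and use that value in the conductor-like model of acetonitrile: eight pairs out of ten stay within 0.8 kcal/mol; in 221 of the 240 ranked pairs the lower member stays the same; for a single reaction energy the median shift is 3.2 kcal/mol, two times the difference's 0.4 kcal/mol or more; whether the continuum model is right in itself, these counts do not say.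

Carried over unchanged, this pair's difference would be off by 1.1 kcal/mol, outside the 0.8 kcal/mol allowed; and the 1,3-dioxolan-2-yl member keeps the lower reaction energy from the gas phase to the conductor-like model of acetonitrile.

How often such an estimate holds was counted on some computed cases of the class; for further cases it may hold less often.

With the geometries unchanged, a better level, ωB97M-V/def2-TZVP, gives gas-phase reaction energies of -38.1 kcal/mol for the 2-pyridyl member and -39.1 kcal/mol for the 1,3-dioxolan-2-yl member. By those values the two reaction energies are too close to rank. In acetonitrile, by the same solvent shifts as above, they become -34.6 kcal/mol for the 2-pyridyl member and -34.5 kcal/mol for the 1,3-dioxolan-2-yl member, so there the two reaction energies are too close to rank.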